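The forecaster could see the two drawn structures, the list of bonds that change, and the method to be used; it could see no energy, no distance and no bond order. The reactant `C/[C:6]([C:3](O)=[CH2:2])=[C:9](/C)N` is an open chain in which C2 is a terminal methylene carbon joined to C3, C3 carries the hydroxyl group, C6 carries a methyl group, and C9 carries both a methyl group and the amino group. In the product `C[C:6]1=[C:3](O)[CH2:2][C:9]1(C)N` these four carbons make up a four-membered ring. The new bond C9-C2 forms. C3-C2 drops to a single bond, C3-C6 rises to a double bond, and C6-C9 drops to a single bond.

The forecaster reasoned that giving up the open conjugated chain for a small ring should cost energy. It reasoned that a transition state on such a path should lie toward the product side. The amino group on C9 was expected to take something off the barrier. The hydroxyl group on C3 was expected to matter little for it. The two methyl groups were expected to push the barrier back up somewhat, and the forecaster concluded that the net barrier should lie somewhat below that of an unsubstituted chain. For C9-C2 the forecaster assumed the separation usual for a closure of this ring size, and it reasoned that a product-like saddle point should keep the distance toward the short end.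

Geometry comes first in the calculation. The path has a single stage, and the saddle point has a single imaginary frequency of 385i cm-1. The reacting atoms there form a ring of four atoms, with a C9-C2 distance of 2.22 Å at the transition state; the calculation gives a C9-C2 distance of 1.60 Å at the product end of the path. How far the electrons have moved is a separate question, and for it the bond orders are of Wiberg's kind, in the IAO basis and the charges are IAO charges, at B3LYP-D3(BJ)/def2-SVP. At the saddle point the calculation gives a bond order of 0.46 for C9-C2 at the transition state, and C9-C2 has made 47% of its change in bond order. Around the ring it gives a bond order of 1.27 for C3-C2, a bond order of 1.51 for C3-C6 and a bond order of 1.17 for C6-C9. The two carbons that join carry a charge of -0.45 e on C2 and a charge of 0.19 e on C9.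

For the energies, the level is M06-2X/def2-TZVP//B3LYP-D3(BJ)/def2-SVP in the gas phase and the energies are given in electronic energy, unless something else is named; a barrier is counted from the minimum at the reactant end of the path. The calculation gives a barrier of 37.4 kcal/mol in electronic energy above the minimum at the reactant end of the path at M06-2X/def2-TZVP//B3LYP-D3(BJ)/def2-SVP in the gas phase. For the closure as a whole it gives a reaction energy of 9.7 kcal/mol in electronic energy between the minima at the two ends of the path at M06-2X/def2-TZVP//B3LYP-D3(BJ)/def2-SVP in the gas phase.

The verdicts can then be taken item by item. On the barrier, the blind forecast of 40.0 kcal/mol for the barrier in electronic energy above the minimum at the reactant end of the path at M06-2X/def2-TZVP//B3LYP-D3(BJ)/def2-SVP in the gas phase came out 2.6 kcal/mol too high. On where the saddle point lies along the path, the blind forecast that the transition state would be late does not hold: this is a central transition state. On the distance between the two joining carbons, the blind forecast of 2.12 Å for C9-C2 at the transition state came out 0.10 Å too short, which counts as a hit.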